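Which groups sit on the reacting atoms of `C[C@@H:2]([C:5](=O)[N:4]=[N+:8]=[N-:9])C(C)(C)C`? C2 carries a tert-butyl group, a methyl group and one hydrogen, and it is a stereocentre. C2 is also bonded to the carbonyl carbon C5, which carries the oxygen and N4. N4 is the end of an azide chain that runs N4, N8, N9, with a formal positive charge on N8 and a formal negative charge on N9.

What does the drawn reaction ask for? It reads `CC(C)(C)[C@@H:2](C)[C:5](=O)[N:4]=[N+:8]=[N-:9]>>CC(C)(C)[C@@H:2](C)[N:4]=[C:5]=O.[N:8]#[N:9]`. The product side holds two molecules: an isocyanate, in which C2 is bonded to N4, and dinitrogen, made of N8 and N9. Both products are drawn with no formal charge.

Which bonds are lost and which are made? C2 has to leave C5 and attach to N4, so C2-C5 breaks and C2-N4 forms. N4-N8 breaks as well, and that sets N8 and N9 free as a separate molecule. N8-N9, drawn as a double bond in the acyl azide, rises to a triple bond. C5-N4, drawn as a single bond in the acyl azide, rises to a double bond. The carbonyl oxygen is unlabelled and stays double-bonded to C5 on both sides. These five changes belong to the same step.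

What becomes of the stereocentre? C2 bears a stereo mark on both sides, and in the drawn product N4 takes the place that C5 holds in the drawn reactant. The tert-butyl group, the methyl group and the hydrogen stay on C2 throughout.

How high is the barrier of this step?

Energies are electronic, at B3LYP-D3(BJ)/def2-SVP; the barrier is counted from the minimum at the reactant end of the path; each number in a solvent rests on single points at the gas-phase geometries and is set against the gas phase; 0.5 kcal/mol or less counts as about the same. In the calculation, the step has a barrier of 33.9 kcal/mol in the gas phase. For acetonitrile, the conductor-like model lowers the barrier by 1.1 kcal/mol; SMD lowers it by 0.5 kcal/mol: the second counts as about the same as in the gas phase. For toluene, the conductor-like model lowers the barrier by 0.6 kcal/mol; SMD lowers it by 0.1 kcal/mol: the second counts as about the same as in the gas phase. In the conductor-like model the barrier comes out about the same in acetonitrile and in toluene: 0.5 kcal/mol apart.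

And the charge at the reacting atoms?

By charge is meant the IAO charge. The labelled atoms, as drawn, are C2, C5, N4, N8 and N9: at them C2-N4 forms, C2-C5 and N4-N8 break, C5-N4 rises to a double bond and N8-N9 rises to a triple bond. At the transition state the labelled atoms bear 0.44 e less charge, signs aside, than at the reactant end of the path. Take 100 steps computed alike whose labelled atoms bear over 0.10 e less charge, signs aside, at the transition state: acetonitrile in the conductor-like model lowers the barrier in 31 of them, leaves it about the same in 35 and raises it in 34; this step is among the 31 with the lower barrier; in SMD acetonitrile leaves this step's barrier about the same. With the geometries unchanged, a better level, ωB97M-V/def2-TZVP, gives this step a gas-phase barrier of 26.0 kcal/mol.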